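`C[c:9]1[n:5][n:3][cH:4][n:1][n:11]1.[CH:10]#[CH:8]>>C[C@@:9]12[N:5]=[N:3][C@@H:4]([N:1]=[N:11]1)[CH:8]=[CH:10]2`

`C[c:9]1[n:5][n:3][cH:4][n:1][n:11]1.CC(C)[C:10]#[CH:8]>>CC(C)[C:10]1=[CH:8][C@H:4]2[N:3]=[N:5][C@:9]1(C)[N:11]=[N:1]2`

One class holds both reactions shown: taken from left to right as drawn, either one is a Diels-Alder reaction of an azine with an alkyne.

One change separates the two reactions: C10 carries a hydrogen in the hydrogen member and an isopropyl group in the isopropyl member. The rest of the drawing is common to both members.

Left-hand side: two separate molecules. One is a six-membered ring running C9, N5, N3, C4, N1, N11, with a methyl group on C9 and a hydrogen on C4. The other is the alkyne, with a triple bond between C10 and C8.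

Right-hand side: one molecule, a bicycle with C9 and C4 as bridgeheads, joined by three bridges of two atoms each: N5 and N3, N11 and N1, C10 and C8.

New on the right are two bonds, C9-C10 and C4-C8. No pair of bonded atoms comes apart. C9-N5, C9-N11, N3-C4 and N1-C4 each drop to a single bond. N5-N3 and N11-N1 each rise to a double bond. C10-C8, triple on the left, is a double bond on the right.

The isopropyl group sits directly on C10 on both sides, an atom whose bonds change: on an alkyne carbon at the left, and on the right on the bridge carbon bonded to C9.

Reactants and products keep the structures optimised at B3LYP-D3(BJ)/def2-SVP, at whichever level their energy is computed; both reaction energies are defined alike: the difference between the separate, relaxed molecules of the two sides, with the left-hand side subtracted; only the level changes; the reaction energies stay electronic and in the gas phase; reaction energies are ranked with their signs, the more negative being the lower, and not ranked at 1.0 kcal/mol or less apart.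

At M06-2X/def2-TZVP the hydrogen member shows a reaction energy of -38.7 kcal/mol, the isopropyl member one of -36.0 kcal/mol; the two differ by 2.7 kcal/mol, with the hydrogen member the lower.

At ωB97M-V/def2-TZVP the reaction energy of the hydrogen member is -40.6 kcal/mol and that of the isopropyl member -38.8 kcal/mol: a difference of 1.8 kcal/mol, and the hydrogen member lies lower.

Run the isopropyl member's reaction forwards and the hydrogen member's backwards, on paper: the energy of that exchange is the isopropyl member's reaction energy less the hydrogen member's.

The hydrogen member's reaction energy shifts by -1.9 kcal/mol between M06-2X/def2-TZVP and ωB97M-V/def2-TZVP; the isopropyl member's shifts by -2.8 kcal/mol; the difference between the two changes by 0.9 kcal/mol, from +2.7 kcal/mol to +1.8 kcal/mol.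

For this class the count runs over 100 pairs, which draw on 84 reactions: a reaction energy shifts by 3.1 kcal/mol in the median, a difference by 0.7 kcal/mol (sizes only); eight in ten differences change by 1.0 kcal/mol at most; of 82 pairs with a lower member at M06-2X/def2-TZVP, that member is still the lower at ωB97M-V/def2-TZVP in 74, the other one in none, and the call is too close in 8; this pair was itself counted for the class.

For one more pair from the class, no correction is applied: the difference at M06-2X/def2-TZVP is taken over at ωB97M-V/def2-TZVP, and eight times out of ten that misses by 1.0 kcal/mol or less; the lower member stays the lower in 74 of 82 pairs that can be ranked; single reaction energies are shifted at least twice as much, 3.1 kcal/mol against 0.7 kcal/mol in the median; the accuracy of either level is not what these counts test.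

In this pair the difference changes by 0.9 kcal/mol, within the rule's 1.0 kcal/mol; and the hydrogen member keeps the lower reaction energy from M06-2X/def2-TZVP to ωB97M-V/def2-TZVP.

How often such an estimate holds was counted on some computed cases of the class; for further cases it may hold less often.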